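`C/[N+:4]([CH2-:2])=[CH:10]/[C:3](C)=[O:9].CO[C:5]#[CH:8]>>CO[C:5]1=[CH:8][C@H:10]([C:3](C)=[O:9])[N:4](C)[CH2:2]1`

`C/[N+:4]([CH2-:2])=[CH:10]/[C:3](C)=O.CC(C)[C:5]#[CH:8]>>CC(C)[C:5]1=[CH:8][C@@H:10]([C:3](C)=O)[N:4](C)[CH2:2]1`

The two reactions drawn here belong to one class: read from left to right, each is a 1,3-dipolar cycloaddition of an azomethine ylide to an alkyne.

The two structures differ at a single position, the group on C5: the methoxy member carries a methoxy group there, bound through its oxygen, and the isopropyl member an isopropyl group, bound through its central carbon. The other partner is the same molecule in both reactions, an azomethine ylide with a methylene end at C2, a formally positive nitrogen N4 bearing a methyl group, and C10, doubly bonded to N4 and carrying an acetyl group through C3. The alkyne is terminal, with a hydrogen on C8. In both members two bonds form, C10-C8 and C2-C5, and no bond breaks as drawn. The triple bond C8-C5 becomes a double bond, and the double bond between C10 and N4 becomes a single bond. The changed group thus stands directly on a reacting atom, C5, which gains the new bond to C2. Each product is a five-membered ring of N4, C2, C5, C8 and C10, with its double bond between C5 and C8 and with C10 now a stereocentre.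

The zero of both barriers is the separated molecules; a gap is called only where it is larger than 1.0 kcal/mol; the level and the medium stay the same throughout: B3LYP-D3(BJ)/def2-SVP, in the gas phase; both kinds of energy rest on the geometries computed at B3LYP-D3(BJ)/def2-SVP, and the harmonic frequencies are computed there too; a free energy here means 298.15 K and an ideal gas at 1 atm for every molecule; the free energy, unlike the electronic energy, counts that two separate molecules give up free motion to reach one saddle point.

For the methoxy member the barrier in electronic energy is 2.7 kcal/mol, for the isopropyl member it is 4.1 kcal/mol: the methoxy member has the lower barrier, by 1.4 kcal/mol.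

In free energy the barrier is 15.2 kcal/mol for the methoxy member and 16.8 kcal/mol for the isopropyl member, a gap of 1.6 kcal/mol with the methoxy member as the lower.

With the change of the kind of energy the methoxy member's barrier moves by +12.5 kcal/mol and the isopropyl member's by +12.7 kcal/mol: the gap (the isopropyl member's barrier less the methoxy member's) goes from +1.4 kcal/mol to +1.6 kcal/mol and so moves by 0.2 kcal/mol.

With 32 pairs of 41 reactions of this class counted, a single barrier moves by a median of 13.5 kcal/mol, the gap of a pair by a median of 0.5 kcal/mol, signs left aside; eight of ten gaps stay within 1.2 kcal/mol; taken over the 16 pairs whose gap is called in electronic energy: the same order in free energy in 14, the other order in none, too close to call in 2; the class's count takes in this pair too.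

Should a further pair of this class come up, take the gap in electronic energy as the estimate of the gap in free energy, usually to within 1.2 kcal/mol; the barriers themselves move at least twice as far: 13.5 kcal/mol in the median against 0.5 kcal/mol; how true the harmonic treatment is lies outside these numbers.

The gap of this pair moves by 0.2 kcal/mol, which lies within the 1.2 kcal/mol that covers eight cases of ten; the methoxy member has the lower barrier in electronic energy and in free energy alike: the order holds.

How often such an estimate holds was counted on some computed cases of the class; for further cases it may hold less often.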